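`O=C(c1ccco1)[C@H]1C[C@@H:4]2[N:7]=[N:2][C@H:9]1[CH:3]=[N:5]2`

Look first at what sits on the atoms that react. C4 and C9 are the two bridgeheads of `O=C(c1ccco1)[C@H]1C[C@H:4]2[N:5]=[CH:3][C@@H:9]1[N:2]=[N:7]2`, a bicycle with three bridges of two atoms each, and each ring of the bicycle has six atoms. One bridge is the azo unit, with N7 on C4 and N2 on C9. The second bridge is the imine, with N5 on C4 and C3 on C9. The third bridge is a methylene group on C4 and, next to C9, a ring carbon that carries the ketone. The far side of that ketone is a furan ring, so the furan stands well away from the bonds at stake.

Going to the products, C9-N2 and N7-C4 break, and N2-N7 rises to a triple bond. C4-N5 rises to a double bond, C9-C3 rises to a double bond, and N5-C3 drops to a single bond. What stays behind is the six-membered ring `O=C(c1ccco1)[C@@H]1C=CN=CC1`, and what leaves is `N#N`.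

From these structures the forecaster reasoned that both carbon-nitrogen bonds would break in one event with no intermediate. It argued that the stability of dinitrogen should make the step strongly downhill. A step of that kind should have a transition state resembling the reactant. The forecaster concluded that the transition state would be early. The forecaster reasoned that breaking C9-N2 would leave electron density on C9 that could spread across C3 onto N5. It argued that breaking N7-C4 would put the density on carbon, which would be less favorable. The forecaster concluded that C9-N2 should lengthen ahead of N7-C4. The forecaster judged the height of the barrier from what would be typical for thermal loss of dinitrogen from bridged azo compounds.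

Now to the path itself. Unless something else is named, an energy here is an electronic energy at B3LYP-D3(BJ)/def2-SVP in the gas phase, and a barrier is counted from the minimum at the reactant end of the path. For the bonds on the move, by bond order is meant the Wiberg bond order in the IAO basis. The thing to look at in the molecule is the pair of bonds that tie the azo unit to the ring: at 4% of the stretch of the path in which the bonds change the electronic energy at B3LYP-D3(BJ)/def2-SVP in the gas phase is 2.2 kcal/mol above the minimum at the reactant end of the path, with C9-N2 at 1.62 Å (bond order 0.84), N7-C4 at 1.58 Å (0.86).

Where on the path does the top of the climb lie? The transition state comes at 27% of the stretch of the path in which the bonds change. On the position of that saddle point, the blind forecast that the transition state would be early holds: judged by how far the bond changes have come, the transition state is early.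

How high is the top? The calculation finds a barrier in electronic energy above the minimum at the reactant end of the path at B3LYP-D3(BJ)/def2-SVP in the gas phase that comes to 7.4 kcal/mol. Beside it stands a barrier in electronic energy above the minimum at the reactant end of the path at ωB97M-V/def2-TZVP//B3LYP-D3(BJ)/def2-SVP in the gas phase that comes to 10.8 kcal/mol. The blind forecast of 28.0 kcal/mol for the barrier in electronic energy above the minimum at the reactant end of the path at B3LYP-D3(BJ)/def2-SVP in the gas phase came out 20.6 kcal/mol too high.

Do the two carbon-nitrogen bonds change together or one after the other? C9-N2 and N7-C4 are about equally far along at the transition state. C9-N2 reaches half of its change at 33% of the stretch of the path in which the bonds change, and N7-C4 reaches half of its change at 36% of that stretch. That leaves the sequence: the blind forecast that C9-N2 would change before N7-C4 along the path stays open: the calculation does not settle it.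

The same pair of bonds is the one to watch on the far side of the saddle point. Next comes a point toward the product end: at 74% of the stretch of the path in which the bonds change the electronic energy at B3LYP-D3(BJ)/def2-SVP in the gas phase is 12.7 kcal/mol below the minimum at the reactant end of the path, with C9-N2 at 2.31 Å (bond order 0.11), N7-C4 at 2.27 Å (0.11). Seen over the whole stretch, the blind forecast that the path would run in one stage holds: the path runs in one stage.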